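Which groups sit at the reacting atoms of `COB(OC)[C:5]1=[CH:3][C@H:10]2[O:9][C:11](=O)[C@:6]1(Cl)[CH:8]=[CH:7]2`? C6 is a bridgehead carbon: it bears a chlorine atom and is bonded to C5, C8 and the carbonyl carbon C11. Its neighbour C5 bears the dimethoxyboryl group and is double-bonded to C3. The other bridgehead, C10, bears one hydrogen atom and is bonded to C3, C7 and the ring oxygen O9. Three bridges link C6 and C10: the double bond C5-C3, the double bond C8-C7 and the ester unit C11-O9.

What does the step look like as drawn? The reaction is `COB(OC)[C:5]1=[CH:3][C@H:10]2[O:9][C:11](=O)[C@:6]1(Cl)[CH:8]=[CH:7]2>>O=[C:11]=[O:9].COB(OC)[c:5]1[c:6](Cl)[cH:8][cH:7][cH:10][cH:3]1`.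

As drawn, from left to right, this step is a retro-Diels-Alder loss of carbon dioxide from the bicyclic adduct of a 2-pyrone and an alkyne.

Which bonds are lost, and what leaves? Two bonds break, C6-C11 and C10-O9, one at each bridgehead. The ester bridge departs as carbon dioxide, and O9-C11 rises to a double bond beside the carbonyl group already on C11.

What is new in the six-membered carbon ring? This ring, made up of C5, C3, C10, C7, C8 and C6, is now a benzene ring. C6-C5, C6-C8, C7-C10 and C10-C3 gain double-bond character, and C5-C3 and C8-C7 give up part of theirs. C6 now bears the chlorine atom as its one substituent, and C10 bears its hydrogen atom alone.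

Both barriers count from the reactant at its lowest located minimum, at B3LYP-D3(BJ)/def2-SVP in the gas phase, with geometries and harmonic frequencies of that level; in this class one molecule passes through the saddle point. Zero-point energy is what a molecule's vibrations keep at absolute zero; a barrier takes in its change from starting point to saddle point. -1.9 kcal/mol: that is the correction of this step, whose barrier is 15.5 kcal/mol in electronic energy and 13.6 kcal/mol with zero-point energy. In the 356 steps counted for this class the median correction is -1.7 kcal/mol, four in five from -1.9 kcal/mol to -1.5 kcal/mol; this step's correction lies at the lower end of that range. For a further step of the class: its electronic barrier less 1.7 kcal/mol, margin 0.2 kcal/mol: enough in at least four of five counted steps. Checked on this step itself: 13.8 kcal/mol from the rule, 13.6 kcal/mol from the calculation, a distance of 0.2 kcal/mol, inside the margin.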